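Which way round does the alkyne add to this ring, and what barrier does each way have?

Let us begin with what you can see in the drawing, before any energy comes into it. The ring molecule is `O=C1CC[N+:3](=[CH2:6])[N-:2]1`. It is a five-membered ring in which N2 and N3 are bonded to each other. N3 carries the positive charge and a double bond out to the methylene carbon C6. N2 carries the negative charge and sits next to the carbonyl carbon of the ring. The other molecule is `C[C:1]#[C:7]c1ccoc1`. Its triple bond joins C1, which bears a methyl group, to C7, which bears a furan ring. The two ends of the alkyne carry different groups, and the two reacting ends of the ring molecule, C6 and N2, are different atoms.

That gives a fork, with two ways of laying one molecule across the other. On path 2, C6-C7 and N2-C1 form, and the reaction as drawn is `O=C1CC[N+:3](=[CH2:6])[N-:2]1.C[C:1]#[C:7]c1ccoc1>>C[C:1]1=[C:7](c2ccoc2)[CH2:6][N:3]2CCC(=O)[N:2]21`. On path 1, C6-C1 and N2-C7 form, and the reaction as drawn is `O=C1CC[N+:3](=[CH2:6])[N-:2]1.C[C:1]#[C:7]c1ccoc1>>C[C:1]1=[C:7](c2ccoc2)[N:2]2C(=O)CC[N:3]2[CH2:6]1`. On either path C6-N3 drops to a single bond, and the triple bond of the alkyne becomes a double bond. Each product holds two five-membered rings that share a nitrogen-nitrogen bond. The furan-bearing carbon C7 ends up bonded to the methylene carbon C6 on path 2 and to N2 on path 1.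

What might one say from the structures alone? The forecaster reasoned that N2 would lead the attack and, mistakenly, that the other alkyne carbon would then take on partial positive character, though attack by N2, the nucleophilic end, would leave that carbon partly negative. On the forecaster's premise, bonding N2 to C1 should leave the positive character on C7, where the furan ring could delocalize it. On the same premise, bonding N2 to C7 would leave it on C1, and it would be poorly stabilized there. Path 1 would also press the furan ring against the nitrogen next to the carbonyl. The forecaster expected that path 2 would have the lower barrier.

The level is ωB97M-V/def2-TZVP//B3LYP-D3(BJ)/def2-SVP in the gas phase, the energies are given in electronic energy and a barrier is counted from the separated molecules, unless something else is named. On the two barriers, the blind forecast that path 2 would have the lower barrier does not hold: the barrier in electronic energy above the separated molecules at ωB97M-V/def2-TZVP//B3LYP-D3(BJ)/def2-SVP in the gas phase on path 2, 10.8 kcal/mol, and that on path 1, 11.8 kcal/mol, are about the same.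

What do the two transition states look like? Here we need a measure of how far each new bond has come, and by bond order is meant the Wiberg bond order in the IAO basis, at B3LYP-D3(BJ)/def2-SVP. Take path 2. There, C6-C7 has made 34% of its change in bond order at the transition state of path 2, and N2-C1 has made 22% of its change in bond order. Now take path 1, with its other pairing of atoms. There, C6-C1 has made 38% of its change in bond order at the transition state of path 1, and N2-C7 has made 18% of its change in bond order. At the transition state of path 1, N2-C7 is less advanced than C6-C1. By this measure the forecaster's guess that N2 would lead does not hold, as the bond to C6 is ahead on both paths.

On your question of the two barriers, the barrier in electronic energy above the separated molecules at ωB97M-V/def2-TZVP//B3LYP-D3(BJ)/def2-SVP in the gas phase of path 1 and that of path 2 lie 0.9 kcal/mol apart, which counts as about the same. Path 2 and path 1 lie too close to name a winner.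

Now lay the two saddle points side by side. For the overall progress of the new bonds, the mean share of their change in bond order that the two forming bonds have made at the transition state of path 2, 28%, and that at the transition state of path 1, 28%, are about the same. Asked how evenly the two new bonds share the work, the calculation says that the synchronicity at the transition state of path 2, 0.79, is larger than that at the transition state of path 1, 0.64. As for where the saddle points sit along the way, the transition state is early in both paths.

At the end of each path stand the two products, and the reaction energy in electronic energy between the separate, relaxed molecules of the two sides at ωB97M-V/def2-TZVP//B3LYP-D3(BJ)/def2-SVP in the gas phase on path 1, -55.9 kcal/mol, is higher than that on path 2, -58.7 kcal/mol. You may also want the barriers at the geometry's own level, and there the barrier in electronic energy above the separated molecules at B3LYP-D3(BJ)/def2-SVP in the gas phase on path 2, 6.6 kcal/mol, and that on path 1, 5.9 kcal/mol, are about the same.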